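Question: in the step `[H]/N=[C:1](/N)[CH:7](C)/[C-:3]=[O+:9]/[H]>>[H]/N=[C:1](N)\[C:3]([OH:9])=[CH:7]\C`, how high is the barrier, how long are the two changing carbon-carbon bonds at the saddle point, and where on the path does the transition state lie?

The forecaster thought at once of a shift of a group from one carbon to its neighbour. It pictured C1 bridging C7 and C3 while it moved across. The structures as drawn show what that involves. In the reactant `[H]/N=[C:1](/N)[CH:7](C)/[C-:3]=[O+:9]/[H]` the atom C3 bears only the protonated oxygen O9 and the carbon C7. C7 in turn bears a methyl group, a hydrogen and the amidine carbon C1. In the product `[H]/N=[C:1](N)\[C:3]([OH:9])=[CH:7]\C` the amidine carbon stands on C3. The C1-C7 bond breaks and the C3-C1 bond forms. C3-C7, drawn single in the reactant, rises to a double bond, and C3-O9 drops to a single bond, so O9 ends as the hydroxyl group of an enol.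

On the barrier, the forecaster reasoned that the oxygen on C3 should steady the reactant and so make the climb harder. The forecaster argued that the migrating carbon, unsaturated and carrying two nitrogen atoms, should move readily and so bring the climb down again. The methyl group on C7 was thought to help as C1 departs. The forecaster concluded that these influences would balance at a middling value.

On the geometry, the forecaster reasoned that the step should release energy, with the reactant as the high-lying partner, and that the saddle point should therefore lie on the reactant side. It expected the old bond from C1 to be only somewhat stretched and the new bond to C1 to be still long. The bridge was expected to be unsymmetric.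

Now the calculation, geometry to begin with. The three atoms C1, C3 and C7 form a ring at the saddle point, and O9 stands outside it. The breaking bond starts from a C1-C7 distance of 1.53 Å at the reactant end of the path, and the optimised saddle point has a C1-C7 distance of 1.84 Å at the transition state. For this bond, the forecast of 1.85 Å for C1-C7 came out 0.01 Å too long, which counts as a hit. The forming bond is found with a C3-C1 distance of 1.86 Å, on its way to a C3-C1 distance of 1.50 Å at the product end of the path. The blind forecast of 2.10 Å for C3-C1 at the transition state came out 0.24 Å too long.

How far have the bonds come? A word on terms is needed here: by bond order is meant the Wiberg bond order in the IAO basis, by charge the IAO charge, at B3LYP-D3(BJ)/def2-SVP. The computed saddle point shows C3-C1 with a bond order of 0.47 at the transition state and C1-C7 with a bond order of 0.51. The two bonds that only change their order appear as C3-C7 with a bond order of 1.32 and C3-O9 with a bond order of 1.13. In terms of progress, C3-C1 has covered 46% of the way to its product bond order, and C1-C7 has covered 47% of the way to its product bond order. As to the course of the path, the path runs in one stage, and along the path C1-C7 and C3-C1 change together. Concerning the place of the saddle point on that path, the blind forecast that the transition state would be early does not hold: this is a central transition state.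

The energies remain. For these, the level is M06-2X/def2-TZVP//B3LYP-D3(BJ)/def2-SVP in the gas phase and the energies are given in electronic energy, unless something else is named; a barrier is counted from the minimum at the reactant end of the path. The enol end of the path is reached with a reaction energy of -48.5 kcal/mol in electronic energy between the minima at the two ends of the path at M06-2X/def2-TZVP//B3LYP-D3(BJ)/def2-SVP in the gas phase. The climb to the three-membered ring comes out as a barrier of 19.9 kcal/mol in electronic energy above the minimum at the reactant end of the path at M06-2X/def2-TZVP//B3LYP-D3(BJ)/def2-SVP in the gas phase. On that height, the blind forecast of 22.0 kcal/mol for the barrier in electronic energy above the minimum at the reactant end of the path at M06-2X/def2-TZVP//B3LYP-D3(BJ)/def2-SVP in the gas phase came out 2.1 kcal/mol too high.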